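Consider first what sits on the reacting atoms. In `FC(F)(F)c1ccc(-[c:10]2[n:2][n:4][cH:6][n:9][n:1]2)cc1` the ring carbon C10 bears an aryl ring with a trifluoromethyl group, while the ring carbon C6 bears only hydrogen. In `C[C:11]#[CH:5]` the alkyne carbon C11 bears a methyl group and C5 bears hydrogen. The step as drawn is `FC(F)(F)c1ccc(-[c:10]2[n:2][n:4][cH:6][n:9][n:1]2)cc1.C[C:11]#[CH:5]>>C[C:11]1=[CH:5][C@@H:6]2[N:4]=[N:2][C@@:10]1(c1ccc(C(F)(F)F)cc1)[N:1]=[N:9]2`.

The step drawn here, read from left to right, is a Diels-Alder reaction of an azine with an alkyne.

Two bonds form in the drawing, C10-C11 and C6-C5. In the product C10 keeps the aryl ring and C6 keeps its hydrogen. C11-C5 is drawn there as a double bond, and N1-N9 and N2-N4 are drawn as double bonds as well.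

The forecaster reasoned that both new bonds would form in one concerted event through one transition state. It reasoned that the unsubstituted alkyne carbon C5 would be the more nucleophilic end. It expected the methyl group on C11 to push electron density toward C5. C5 should then pair with C6, the carbon carrying only hydrogen. The forecaster thought that the methyl-bearing C11 and the aryl-bearing C10 would lag behind, so C6-C5 would form earlier along the path. The forecaster reasoned that the ring should be a reasonably good reaction partner and that an alkyne should react less readily than an alkene; it inferred a value for the barrier from these two considerations. The forecaster pictured moderate bonding at C6-C5 and incipient bonding at C10-C11, and it concluded that the transition state would be central.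

Here the level is B3LYP-D3(BJ)/def2-SVP in the gas phase, energies are told in electronic energy and a barrier is measured from the complex of the two partners, save where something else is named. Charges are IAO charges and bond orders are Wiberg bond orders in the IAO basis.

The atoms to watch along the path are C10, C11, C6 and C5. In the calculation, the point at 4% of the stretch of the path in which the bonds change has an electronic energy at B3LYP-D3(BJ)/def2-SVP in the gas phase of 9.7 kcal/mol above the complex of the two partners, with 2.76 Å for C10-C11 (bond order 0.05), 2.47 Å for C6-C5 (0.08).

How many stages does the path have? The blind forecast that the path would run in one stage holds: the path has a single stage.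

Where does the transition state lie? The transition state is reached at 38% of the stretch of the path in which the bonds change. At the transition state, C10-C11 is less advanced than C6-C5. The blind forecast that the transition state would be central does not hold: judged by how far the bond changes have come at the transition state, 31% on average (under 40% early, over 60% late), the transition state is early; the per cent of the stretch says where it lies on the way, which is another measure.

Now the height of the climb. The transition state has a barrier of 22.7 kcal/mol in electronic energy above the complex of the two partners at ωB97M-V/def2-TZVP//B3LYP-D3(BJ)/def2-SVP in the gas phase. The path's own profile carries a barrier of 19.6 kcal/mol in electronic energy above the complex of the two partners at B3LYP-D3(BJ)/def2-SVP in the gas phase. The blind forecast of 22.0 kcal/mol for the barrier in electronic energy above the complex of the two partners at B3LYP-D3(BJ)/def2-SVP in the gas phase proved 2.4 kcal/mol too high.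

In which sequence do C6-C5 and C10-C11 change? The blind forecast that C6-C5 would change before C10-C11 along the path holds: along the path C10-C11 lags behind C6-C5. C6-C5 has made half of its change by 44% of the stretch of the path in which the bonds change, and C10-C11 has made half of its change by 63% of that stretch.

The bonds to look at again are C10-C11 and C6-C5. The point at 100% of the stretch of the path in which the bonds change has an electronic energy at B3LYP-D3(BJ)/def2-SVP in the gas phase of 24.9 kcal/mol below the complex of the two partners, with 1.61 Å for C10-C11 (bond order 0.92), 1.51 Å for C6-C5 (1.00).

The path goes on beyond the point at 100% of that stretch: the energy there is still 4.1 kcal/mol above the minimum at the product end of the path. The step has a reaction energy of -29.0 kcal/mol in electronic energy between the minima at the two ends of the path at B3LYP-D3(BJ)/def2-SVP in the gas phase.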